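How high is the barrier of this step, when one saddle point can be quoted as several different numbers?

Start with the drawing: `CC(C)(C)[C:4]([C:3]1=[C:1]([CH3:7])CCC1)=[O:8]>>CC(C)(C)/[C:4](=[C:3]1\CCC[C:1]1=[CH2:7])[OH:8]`. The reactant has a five-membered ring with one double bond. That double bond joins C1 and C3. C1 carries the methyl carbon C7. C3 carries the carbonyl carbon C4, and C4 bears O8 and a tert-butyl group. Reading across the arrow, H7-C7 breaks and H7-O8 forms. C7-C1 and C3-C4 each rise to a double bond, while C1-C3 and C4-O8 each drop to a single bond.

The step drawn here, read from left to right, is a [1,5] sigmatropic shift of hydrogen from a methyl group, cis to the carbonyl group, to the oxygen of an enone or enal, giving a dienol.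

From these structures, the shift would be allowed but costly. The forecaster reasoned that the hydrogen must be carried between two atoms lying apart in the reactant. It expected the enone to need a planar arrangement on the way up, and it thought the tert-butyl group would make that arrangement slightly dearer. For the end of the step, the forecaster reasoned that the bonds of a ketone should outweigh those of its enol. It expected conjugation in the dienol to repay part of that cost, and it expected the product to lie above the reactant.

Now we need a reference. The level is ωB97M-V/def2-TZVP//B3LYP-D3(BJ)/def2-SVP in the gas phase, the energies are given in electronic energy and a barrier is counted from the reactant at its lowest located minimum, unless something else is named. The climb to the saddle point comes out as a barrier of 32.6 kcal/mol at ωB97M-V/def2-TZVP//B3LYP-D3(BJ)/def2-SVP in the gas phase, in electronic energy, above the reactant at its lowest located minimum. The blind forecast of 40.0 kcal/mol for the barrier in electronic energy above the reactant at its lowest located minimum at ωB97M-V/def2-TZVP//B3LYP-D3(BJ)/def2-SVP in the gas phase turned out 7.4 kcal/mol too high.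

Keep the saddle point and change the kind of energy. The first entry is a barrier of 29.9 kcal/mol at ωB97M-V/def2-TZVP//B3LYP-D3(BJ)/def2-SVP in the gas phase, in electronic energy with zero-point energy, above the reactant at its lowest located minimum. Next comes a barrier of 29.2 kcal/mol at ωB97M-V/def2-TZVP//B3LYP-D3(BJ)/def2-SVP in the gas phase, in enthalpy, above the reactant at its lowest located minimum. Then we have a barrier of 30.9 kcal/mol at ωB97M-V/def2-TZVP//B3LYP-D3(BJ)/def2-SVP in the gas phase, in free energy (harmonic, 1 atm), above the reactant at its lowest located minimum. The other standard state brings a barrier of 30.9 kcal/mol at ωB97M-V/def2-TZVP//B3LYP-D3(BJ)/def2-SVP in the gas phase, in free energy (harmonic, 1 M), above the reactant at its lowest located minimum.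

The treatment of low modes after Grimme gives each vibration an entropy between that of a harmonic oscillator and that of a free rotor, nearer the rotor the softer the vibration, while zero-point energy and enthalpy stay harmonic. That treatment brings a barrier of 30.7 kcal/mol at ωB97M-V/def2-TZVP//B3LYP-D3(BJ)/def2-SVP in the gas phase, in free energy (low modes after Grimme, 1 atm), above the reactant at its lowest located minimum. Its companion is a barrier of 30.7 kcal/mol at ωB97M-V/def2-TZVP//B3LYP-D3(BJ)/def2-SVP in the gas phase, in free energy (low modes after Grimme, 1 M), above the reactant at its lowest located minimum.

Now hold the geometries and change the level. One set of structures, the saddle point and the minima on both sides as optimised at B3LYP-D3(BJ)/def2-SVP, gives a barrier in electronic energy above the reactant at its lowest located minimum in the gas phase of 29.0 kcal/mol at B3LYP-D3(BJ)/def2-SVP, 33.4 kcal/mol at B3LYP/6-31G(d), 34.5 kcal/mol at M06-2X/6-31G(d), 27.6 kcal/mol at PBE0-D3(BJ)/def2-SVP and 32.6 kcal/mol at ωB97M-V/def2-TZVP. Against the geometry's own level, going from B3LYP-D3(BJ)/def2-SVP to B3LYP/6-31G(d)//B3LYP-D3(BJ)/def2-SVP, in electronic energy in the gas phase, raises the barrier, counted from the reactant at its lowest located minimum, by 4.4 kcal/mol. Likewise, going from B3LYP-D3(BJ)/def2-SVP to M06-2X/6-31G(d)//B3LYP-D3(BJ)/def2-SVP, in electronic energy in the gas phase, raises the barrier, counted from the reactant at its lowest located minimum, by 5.5 kcal/mol. The third comparison is this: going from B3LYP-D3(BJ)/def2-SVP to PBE0-D3(BJ)/def2-SVP//B3LYP-D3(BJ)/def2-SVP, in electronic energy in the gas phase, lowers the barrier, counted from the reactant at its lowest located minimum, by 1.4 kcal/mol.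

Continuum solvent comes last. The barrier, counted from the reactant at its lowest located minimum, rises by 1.4 kcal/mol on the way from the gas phase into a conductor-like polarizable continuum model of acetonitrile, at B3LYP-D3(BJ)/def2-SVP, in electronic energy. Next, the barrier, counted from the reactant at its lowest located minimum, rises by 1.2 kcal/mol on the way from the gas phase into the SMD (solvation model based on density) continuum model of acetonitrile, at B3LYP-D3(BJ)/def2-SVP, in electronic energy. A second solvent enters here: the barrier, counted from the reactant at its lowest located minimum, moves by 0.8 kcal/mol on the way from the gas phase into a conductor-like polarizable continuum model of toluene, at B3LYP-D3(BJ)/def2-SVP, in electronic energy: the two values count as about the same. Its other model completes the set: the barrier, counted from the reactant at its lowest located minimum, moves by 0.6 kcal/mol on the way from the gas phase into the SMD (solvation model based on density) continuum model of toluene, at B3LYP-D3(BJ)/def2-SVP, in electronic energy: the two values count as about the same.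

Where does the step lead? The path ends on a 14.5 kcal/mol reaction energy at ωB97M-V/def2-TZVP//B3LYP-D3(BJ)/def2-SVP in the gas phase, in electronic energy, between the minima at the two ends of the path. The geometry's own level shows a 14.2 kcal/mol reaction energy at B3LYP-D3(BJ)/def2-SVP in the gas phase, in electronic energy, between the minima at the two ends of the path. The separate count shows a 14.7 kcal/mol reaction energy at ωB97M-V/def2-TZVP//B3LYP-D3(BJ)/def2-SVP in the gas phase, in electronic energy, between the reactant and the product, each at its lowest located minimum. The blind forecast of 10.0 kcal/mol for the reaction energy in electronic energy between the reactant and the product, each at its lowest located minimum at ωB97M-V/def2-TZVP//B3LYP-D3(BJ)/def2-SVP in the gas phase turned out 4.7 kcal/mol too low.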